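Two bonds have to be made and none broken in `[cH:4]1[cH:2][cH:11][n:9][n:1][cH:3]1.CC(C)/[CH:10]=[CH:7]/C>>CC(C)[C@H:10]1[C@H:3]2[CH:4]=[CH:2][C@H:11]([N:9]=[N:1]2)[C@@H:7]1C`: C11-C7 and C3-C10. The labels place C3 and C11 in the six-membered ring, each bonded to one of the two neighbouring nitrogen atoms, N1 and N9, while the alkene carbon C10 carries the isopropyl group and C7 the methyl group. In the product, C3 and C11 are bridgeheads, linked by three bridges of two atoms each: C4-C2, N9-N1 and C7-C10. C7-C10 drops to a single bond, N9-N1 and C4-C2 each rise to a double bond, and C11-N9, N1-C3, C2-C11 and C4-C3 each drop to a single bond. As drawn, from left to right, this step is a Diels-Alder reaction of an azine with an alkene.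

The saddle point of this step and the minima on both sides were optimised at B3LYP-D3(BJ)/def2-SVP in the gas phase, and every other level named here is a single point on those geometries. How high is the barrier at the level of the geometries, and what is the reaction energy there? How far do the two numbers differ from level to level, one functional after another and one basis set after another? Energies are given in electronic energy at B3LYP-D3(BJ)/def2-SVP in the gas phase, unless something else is named, and a barrier is counted from the separated molecules.

For the saddle point as optimised, the calculation gives a barrier of 24.5 kcal/mol at B3LYP-D3(BJ)/def2-SVP in the gas phase, in electronic energy, above the separated molecules. Between the two reactants and the bridged product it finds a reaction energy of -7.6 kcal/mol at B3LYP-D3(BJ)/def2-SVP in the gas phase, in electronic energy, between the separate, relaxed molecules of the two sides.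

The series of single points opens with a barrier of 36.5 kcal/mol at B3LYP/6-31G(d)//B3LYP-D3(BJ)/def2-SVP in the gas phase, in electronic energy, above the separated molecules. The two ends of the step then stand at a reaction energy of 3.3 kcal/mol at B3LYP/6-31G(d)//B3LYP-D3(BJ)/def2-SVP in the gas phase, in electronic energy, between the separate, relaxed molecules of the two sides. Going from B3LYP-D3(BJ)/def2-SVP to B3LYP/6-31G(d)//B3LYP-D3(BJ)/def2-SVP, in electronic energy in the gas phase, raises the barrier, counted from the separated molecules, by 12.0 kcal/mol.

Another basis set, with the functional of the geometries, brings a barrier of 28.6 kcal/mol at B3LYP-D3(BJ)/def2-TZVP//B3LYP-D3(BJ)/def2-SVP in the gas phase, in electronic energy, above the separated molecules. Beside it stands a reaction energy of -1.7 kcal/mol at B3LYP-D3(BJ)/def2-TZVP//B3LYP-D3(BJ)/def2-SVP in the gas phase, in electronic energy, between the separate, relaxed molecules of the two sides. Going from B3LYP-D3(BJ)/def2-SVP to B3LYP-D3(BJ)/def2-TZVP//B3LYP-D3(BJ)/def2-SVP, in electronic energy in the gas phase, raises the barrier, counted from the separated molecules, by 4.1 kcal/mol.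

A second functional enters with a barrier of 21.0 kcal/mol at PBE0-D3(BJ)/def2-SVP//B3LYP-D3(BJ)/def2-SVP in the gas phase, in electronic energy, above the separated molecules. For the bridged product it returns a reaction energy of -17.1 kcal/mol at PBE0-D3(BJ)/def2-SVP//B3LYP-D3(BJ)/def2-SVP in the gas phase, in electronic energy, between the separate, relaxed molecules of the two sides. Going from B3LYP-D3(BJ)/def2-SVP to PBE0-D3(BJ)/def2-SVP//B3LYP-D3(BJ)/def2-SVP, in electronic energy in the gas phase, lowers the barrier, counted from the separated molecules, by 3.5 kcal/mol.

That functional, on its second basis set, has a barrier of 24.1 kcal/mol at PBE0-D3(BJ)/def2-TZVP//B3LYP-D3(BJ)/def2-SVP in the gas phase, in electronic energy, above the separated molecules. The step as a whole comes out with a reaction energy of -12.8 kcal/mol at PBE0-D3(BJ)/def2-TZVP//B3LYP-D3(BJ)/def2-SVP in the gas phase, in electronic energy, between the separate, relaxed molecules of the two sides. Going from B3LYP-D3(BJ)/def2-SVP to PBE0-D3(BJ)/def2-TZVP//B3LYP-D3(BJ)/def2-SVP, in electronic energy in the gas phase, moves the barrier, counted from the separated molecules, by 0.4 kcal/mol, which counts as about the same.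

The series closes with a third functional on a basis set of its own, which gives a barrier of 27.9 kcal/mol at ωB97X-D/6-311+G(d,p)//B3LYP-D3(BJ)/def2-SVP in the gas phase, in electronic energy, above the separated molecules. The two ends of the step there stand at a reaction energy of -12.0 kcal/mol at ωB97X-D/6-311+G(d,p)//B3LYP-D3(BJ)/def2-SVP in the gas phase, in electronic energy, between the separate, relaxed molecules of the two sides. Going from B3LYP-D3(BJ)/def2-SVP to ωB97X-D/6-311+G(d,p)//B3LYP-D3(BJ)/def2-SVP, in electronic energy in the gas phase, raises the barrier, counted from the separated molecules, by 3.4 kcal/mol.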